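`C[C:4](C)=[N:5][C:2](=O)[O:6]N`

Let us draw the ring in which the bonds change: C4, N5, C2 and O6, the four reacting atoms that close into a ring at the transition state. We start from `C[C:4](C)=[N:5][C:2](=O)[O:6]N`. There C4 is double-bonded to N5 and carries two methyl groups, N5 is joined to the carbonyl carbon C2, and C2 holds O6, which bears the amino group. We end at `C[C:4](C)([N:5]=[C:2]=O)[O:6]N`. One bond forms, C4-O6. One bond breaks, C2-O6. Along with that, C4-N5 drops to a single bond, and C2-N5 rises to a double bond. The aminooxy group has moved from C2 across to C4, and an isocyanate group is left on N5.

What remains open at the whiteboard? How high is the barrier for this shift, and how much time does that barrier stand for?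

For everything that comes now, the level is ωB97M-V/def2-TZVP//B3LYP-D3(BJ)/def2-SVP in the gas phase and the energies are given in free energy (low modes after Grimme, 1 M), unless something else is named; a barrier is counted from the minimum at the reactant end of the path. For the passage through the four-membered ring the calculation finds a barrier of 39.8 kcal/mol in free energy (low modes after Grimme, 1 M) above the minimum at the reactant end of the path at ωB97M-V/def2-TZVP//B3LYP-D3(BJ)/def2-SVP in the gas phase.

Now we translate. A rate constant here is what transition state theory gives for such a barrier at one temperature, for the gas phase. A half-life is the time after which half of the starting molecules are left at that rate constant. The theory turns our barrier into an Eyring rate constant of 2.8 x 10^-10 s-1 at 393 K (120 °C), from the free energy (low modes after Grimme, 1 M) barrier carried to that temperature. This rate constant yields a half-life of 77.7 y at 393 K (120 °C), from the free energy (low modes after Grimme, 1 M) barrier carried to that temperature. Such a time is measured in decades, longer than a working life.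

One caution belongs beside these two numbers.

None of these times is sharper than the barrier behind it, and a barrier at this level may be off by 3 to 5 kcal/mol, which at room temperature is a factor of about 160 to 4,600 in rate.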